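The 2-furyl member is drawn as `CC(C)(C)[C:2]1=[C:5](c2ccco2)[C:4](=[O:3])[C:1](=[O:8])[O:7]1>>CC(C)(C)[C:2]([C:5](c1ccco1)=[C:4]=[O:3])=[O:7].[C-:1]#[O+:8]`, and the isopropyl member as `CC(C)[C:5]1=[C:2](C(C)(C)C)[O:7][C:1](=[O:8])[C:4]1=[O:3]>>CC(C)[C:5]([C:2](C(C)(C)C)=[O:7])=[C:4]=[O:3].[C-:1]#[O+:8]`. Each of the two reactions drawn here, read from left to right, is a loss of carbon monoxide from a furan-2,3-dione to an alpha-oxoketene.

The single change between the two structures is the group on C5: a furan ring, joined through the carbon next to its oxygen, in the 2-furyl member, and an isopropyl group, joined through its methine carbon, in the isopropyl member. Everything else in the two reactants is the same. Each is a five-membered ring of O7, C1, C4, C5 and C2. C1 carries the exocyclic oxygen O8 and C4 carries O3, which places two carbonyl carbons side by side, and C1 is also bonded to the ring oxygen O7. C2 bears a tert-butyl group and is joined to C5 by the ring double bond. In both reactions two bonds break, O7-C1 and C1-C4, and no bond forms between atoms that were apart. The ring opens, and C1 leaves with O8 as carbon monoxide. C2-O7 rises to a double bond, C4-C5 rises to a double bond, C1-O8 rises to a triple bond, and C5-C2 drops to a single bond. C5 is at neither end of a breaking bond; it is bonded to C4, an end of C1-C4, and it stands in both C4-C5 and C5-C2. The other product is an alpha-oxoketene: C5 still bears the changed group, C4 and O3 form the ketene end, and C2, with its tert-butyl group, is a ketone carbon bonded to O7.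

The geometries come from B3LYP-D3(BJ)/def2-SVP for both levels; electronic energy and the gas phase hold for every barrier here; the zero of both barriers is the reactant at its lowest located minimum; gaps of 1.0 kcal/mol or less are left uncalled. At B3LYP-D3(BJ)/def2-SVP one finds a barrier of 34.8 kcal/mol for the 2-furyl member and of 34.6 kcal/mol for the isopropyl member, a gap of 0.2 kcal/mol: too close to call. At ωB97M-V/def2-TZVP the barrier is 31.5 kcal/mol for the 2-furyl member and 34.0 kcal/mol for the isopropyl member: the two lie 2.5 kcal/mol apart, and the 2-furyl member has the lower barrier. The change from B3LYP-D3(BJ)/def2-SVP to ωB97M-V/def2-TZVP moves the 2-furyl member's barrier by -3.3 kcal/mol and the isopropyl member's by -0.6 kcal/mol; with its sign, as the isopropyl member's barrier less the 2-furyl member's, the gap reads -0.2 kcal/mol and then +2.5 kcal/mol: a move of 2.7 kcal/mol. Over 345 counted pairs, made of 238 reactions of this class, the same change of level moves a barrier by 0.7 kcal/mol in the median and a pair's gap by 0.5 kcal/mol, sizes without sign; eight of ten gaps move by 1.9 kcal/mol or less; among the 196 pairs with a called gap at B3LYP-D3(BJ)/def2-SVP the order is the same at ωB97M-V/def2-TZVP for 171, the other way round for 2 and too close to call for 23; this pair is one of those counted. With a further pair of the class in view, take the gap at B3LYP-D3(BJ)/def2-SVP as the estimate of the gap at ωB97M-V/def2-TZVP, usually to within 1.9 kcal/mol; against a gap's 0.5 kcal/mol, a barrier's own median move is 0.7 kcal/mol: more, but not twice as much; the 1.9 kcal/mol comes from the spread of the gaps' moves and holds nothing of the error of either level. With 2.7 kcal/mol, the move of this pair's gap lies beyond the 1.9 kcal/mol that eight of ten keep; and an order that cannot be called at B3LYP-D3(BJ)/def2-SVP is called at ωB97M-V/def2-TZVP: the lower barrier is the 2-furyl member's.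

How often such an estimate holds was counted on some computed cases of the class; for further cases it may hold less often.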